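The question is how the step `C[C:2]1=[C:1](c2ccc(C(F)(F)F)cc2)[CH2:3][C:7](=O)[O:4][CH2:6]1>>C[C:2]([C:1](c1ccc(C(F)(F)F)cc1)=[CH2:3])=[CH2:6].O=[C:7]=[O:4]` runs: which bonds change, in which sequence, where the transition state lies and how high the barrier is.

The ring of the reactant has six members. C7 carries the carbonyl oxygen and is bound to the ring oxygen O4 and to the methylene carbon C3. O4 is bound to a second methylene carbon, C6. C6 is joined to C2, which bears a methyl group, and C2 is double-bonded to C1. C1 bears an aryl ring with a trifluoromethyl group and closes the ring through C3. The methyl group thus stands next to C6, and the aryl ring stands next to C3. The products as drawn are the diene `C=C(C)C(=C)c1ccc(C(F)(F)F)cc1` and carbon dioxide `O=C=O`.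

Two bonds must break: C3-C7 and C6-O4. C3-C1 and C2-C6 each rise to a double bond, and C1-C2 drops to a single bond. O4-C7 rises to a double bond, so C7 leaves with its two oxygens as carbon dioxide, and C6, C2, C1 and C3 remain as the diene.

As drawn, from left to right, this step is a retro-hetero-Diels-Alder loss of carbon dioxide from a 3,6-dihydro-2-pyranone to a diene.

From the structures the forecaster reasoned that a single cyclic transition state would carry all these changes, with no intermediate on the way. The two breaking bonds were not expected to behave alike. The forecaster thought that C6-O4 would stretch easily as a polarized allylic bond, with positive character on C6 spread over C2 and C1. It reasoned that C3-C7 would be stronger and less polar, and that the aryl ring could take up negative character on C3 only weakly. The methyl group on C2 was thought to support this ordering by easing the positive character on the allylic side. The forecaster concluded that C6-O4 should run ahead of C3-C7 within the same transition state. It reasoned that losing carbon dioxide from this lactone should cost energy before any gain in conjugation was counted. It concluded that the transition state should be late, with both bonds stretched. The same cost was thought to set the height of the barrier.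

Now the reaction can be followed along its path. Energies are given in electronic energy at B3LYP-D3(BJ)/def2-SVP in the gas phase, unless something else is named, and a barrier is counted from the minimum at the reactant end of the path. Throughout, the charges are IAO charges and the bond orders are of Wiberg's kind, in the IAO basis. As to the shape of the profile, the blind forecast that the path would run in one stage holds: the path runs in one stage.

The two bonds to watch are C3-C7 and C6-O4, and the reading begins close to the reactant end of the stretch. 1% into the stretch of the path in which the bonds change, the electronic energy at B3LYP-D3(BJ)/def2-SVP in the gas phase stands at 11.6 kcal/mol above the minimum at the reactant end of the path; C3-C7 is 1.52 Å long (bond order 0.94), C6-O4 is 1.58 Å long (0.85).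

The next thing to look at is the top of the path. Where does the transition state lie? The transition state comes at 53% of the stretch of the path in which the bonds change. Judged against the bonds themselves, the blind forecast that the transition state would be late does not hold: judged by how far the bond changes have come, the transition state is central.

How high is this point? The climb comes out as a barrier in electronic energy above the minimum at the reactant end of the path at B3LYP-D3(BJ)/def2-SVP in the gas phase that comes to 38.2 kcal/mol. Right beside it, the calculation gives a barrier in electronic energy above the minimum at the reactant end of the path at ωB97M-V/def2-TZVP//B3LYP-D3(BJ)/def2-SVP in the gas phase that comes to 44.6 kcal/mol. The blind forecast of 36.0 kcal/mol for the barrier in electronic energy above the minimum at the reactant end of the path at B3LYP-D3(BJ)/def2-SVP in the gas phase came out 2.2 kcal/mol too low.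

Do the two breaking bonds change together or one after the other? The answer lies in where each of them passes its midpoint. C6-O4 is half changed at 38% of the stretch of the path in which the bonds change, and C3-C7 is half changed at 64% of that stretch. C6-O4 is further along than C3-C7 at the transition state. For the sequence, the blind forecast that C6-O4 would change before C3-C7 along the path holds: along the path C3-C7 lags behind C6-O4.

The next place to look at lies past the transition state, where the same two bonds can be read once again. 74% into the stretch of the path in which the bonds change, the electronic energy at B3LYP-D3(BJ)/def2-SVP in the gas phase stands at 32.1 kcal/mol above the minimum at the reactant end of the path; C3-C7 is 1.99 Å long (bond order 0.33), C6-O4 is 2.42 Å long (0.07). At 74% of that stretch the path is not yet at its end: the energy there lies 32.6 kcal/mol above the minimum at the product end of the path. The step has a reaction energy in electronic energy between the minima at the two ends of the path at B3LYP-D3(BJ)/def2-SVP in the gas phase that comes to -0.5 kcal/mol.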